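The fluoro member: `O=[C:3]=[CH:2]F.C[Si](C)(C)OC[CH:6]=[O:7]>>C[Si](C)(C)OC[C@H:6]1[C@H:2](F)[C:3](=O)[O:7]1`. The chloro member: `O=[C:3]=[CH:2]Cl.C[Si](C)(C)OC[CH:6]=[O:7]>>C[Si](C)(C)OC[C@@H:6]1[C@@H:2](Cl)[C:3](=O)[O:7]1`. Taken from left to right as drawn, the one reaction is a [2+2] cycloaddition of a ketene with a carbonyl compound to a beta-lactone and so is the other.

Both the fluoro member and the chloro member have the same aldehyde on the left-hand side, with C6 as its carbonyl carbon and O7 as its carbonyl oxygen. C6 also carries a hydrogen and a methylene carbon, and this methylene carbon bears the oxygen of a trimethylsilyl ether. The second molecule on the left-hand side is a ketene. Its central carbon, C3, is doubly bonded to a terminal oxygen and doubly bonded to C2, and C2 carries a hydrogen and a halogen. The right-hand side of each reaction is one molecule containing a four-membered ring. The atoms of that ring are C2, C3, O7 and C6. Two bonds form in both reactions: C2-C6 and C3-O7. C2-C3 drops to a single bond, and C6-O7 drops to a single bond. The one group that is changed is the halogen: fluorine in the fluoro member, chlorine in the chloro member. On the left-hand side it sits on the ketene carbon C2, and on the right-hand side on the ring carbon C2. On both sides, therefore, it stands directly on an atom whose bonds change.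

For both members the reaction energy is taken between the separate, relaxed molecules of the two sides, right-hand side less left-hand side; what is compared throughout is the electronic reaction energy in the gas phase; a difference of 1.0 kcal/mol or less is too close to call; above that, the lower reaction energy is the more negative or less positive one; structures are not part of the comparison: reactants and products are those optimised at B3LYP-D3(BJ)/def2-SVP for both levels. The fluoro member's reaction energy at M06-2X/def2-TZVP amounts to -46.5 kcal/mol, the chloro member's to -39.2 kcal/mol, so that the fluoro member lies 7.3 kcal/mol lower. The fluoro member has a reaction energy of -47.8 kcal/mol at ωB97M-V/def2-TZVP, the chloro member one of -41.0 kcal/mol, so that the fluoro member lies 6.8 kcal/mol lower. The difference, the chloro member's reaction energy less the fluoro member's, is itself a reaction energy: that of a formal exchange, the chloro member's reaction run forwards and the fluoro member's run backwards. Between M06-2X/def2-TZVP and ωB97M-V/def2-TZVP the shifts in reaction energy are -1.3 kcal/mol for the fluoro member, -1.8 kcal/mol for the chloro member; the difference between the two changes by 0.5 kcal/mol, from +7.3 kcal/mol to +6.8 kcal/mol. Within the class (461 counted pairs from 357 reactions), this change of level shifts a reaction energy by 1.6 kcal/mol and the difference within a pair by 0.3 kcal/mol, median sizes; in eight pairs out of ten the difference changes by at most 0.5 kcal/mol; a lower member is named at M06-2X/def2-TZVP in 388 pairs; at ωB97M-V/def2-TZVP that member stays lower in 384, gives way in none, and the call is too close in 4; this pair is part of that count. Given a further pair from this class, take the difference at ωB97M-V/def2-TZVP to be its value at M06-2X/def2-TZVP: within 0.5 kcal/mol of that value eight times out of ten; in 384 of the 388 ranked pairs the lower member stays the same; one reaction energy alone shifts by 1.6 kcal/mol in the median, at least double the 0.3 kcal/mol of a difference; the 0.5 kcal/mol reflects how the differences scatter, not how accurate either level is. In this pair the difference changes by 0.5 kcal/mol, within the rule's 0.5 kcal/mol; and the fluoro member keeps the lower reaction energy from M06-2X/def2-TZVP to ωB97M-V/def2-TZVP.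

How often such an estimate holds was counted on some computed cases of the class; for further cases it may hold less often.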